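Let us start with what is on the board: `CC/[C:7](=[N:9]\c1ccncc1)[N:4](C)[C:8](C)=O>>CC/[C:7]([N:9](c1ccncc1)[C:8](C)=O)=[N:4]\C`. On the left, N4 carries a methyl group and an acetyl group, and C8 is the carbonyl carbon of that acetyl group. N4 is also bonded to C7, which carries an ethyl group and is double-bonded to N9. N9 carries a six-membered pyridine ring, joined at the carbon opposite the ring nitrogen. On the right, the acetyl group stands on N9, beside the same ring, while N4 keeps its methyl group and is double-bonded to C7. So C8-N9 forms and C8-N4 breaks, while N4-C7 rises to a double bond and C7-N9 drops to a single bond.

The step drawn here, read from left to right, is a 1,3-shift of an acyl group between the two nitrogens of an amidine.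

The acetyl group leaves one nitrogen and arrives at the other, and C7 stands between the two. How high is the barrier to that? And when we say "the barrier", from which point do we count, and with which method and surroundings? We need a convention on the board before any energy goes up.

The setting, unless another is named: electronic energy, ωB97M-V/def2-TZVP//B3LYP-D3(BJ)/def2-SVP, the gas phase, with a barrier measured from the reactant at its lowest located minimum. For this step the calculation finds a barrier of 31.5 kcal/mol at ωB97M-V/def2-TZVP//B3LYP-D3(BJ)/def2-SVP in the gas phase, in electronic energy, above the reactant at its lowest located minimum.

Now the starting point of the count. The path through the saddle point has a reactant end of its own, and from that minimum we get a barrier of 31.2 kcal/mol at ωB97M-V/def2-TZVP//B3LYP-D3(BJ)/def2-SVP in the gas phase, in electronic energy, above the minimum at the reactant end of the path.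

What do other levels make of the same geometries? One set of structures, the saddle point and the minima on both sides as optimised at B3LYP-D3(BJ)/def2-SVP, gives a barrier in electronic energy above the reactant at its lowest located minimum in the gas phase of 30.4 kcal/mol at B3LYP-D3(BJ)/def2-SVP, 28.7 kcal/mol at PBE0-D3(BJ)/def2-SVP, 30.2 kcal/mol at ωB97X-D/def2-TZVP and 31.5 kcal/mol at ωB97M-V/def2-TZVP. Two of these values also come as shifts. For one of them, in electronic energy in the gas phase, the change from B3LYP-D3(BJ)/def2-SVP to PBE0-D3(BJ)/def2-SVP//B3LYP-D3(BJ)/def2-SVP lowers the barrier, counted from the reactant at its lowest located minimum, by 1.7 kcal/mol. For another, in electronic energy in the gas phase, the change from B3LYP-D3(BJ)/def2-SVP to ωB97X-D/def2-TZVP//B3LYP-D3(BJ)/def2-SVP moves the barrier, counted from the reactant at its lowest located minimum, by 0.2 kcal/mol: the two values count as about the same.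

What happens to the barrier once we surround the molecule with a continuum? Two solvents and two models are on the board. For the first solvent, at B3LYP-D3(BJ)/def2-SVP, in electronic energy, a conductor-like polarizable continuum model of acetonitrile in place of the gas phase lowers the barrier, counted from the reactant at its lowest located minimum, by 3.0 kcal/mol. With the second model of that solvent, at B3LYP-D3(BJ)/def2-SVP, in electronic energy, the SMD (solvation model based on density) continuum model of acetonitrile in place of the gas phase lowers the barrier, counted from the reactant at its lowest located minimum, by 3.1 kcal/mol. Turning to the other solvent, at B3LYP-D3(BJ)/def2-SVP, in electronic energy, a conductor-like polarizable continuum model of toluene in place of the gas phase lowers the barrier, counted from the reactant at its lowest located minimum, by 1.6 kcal/mol. Its second model completes the set: at B3LYP-D3(BJ)/def2-SVP, in electronic energy, the SMD (solvation model based on density) continuum model of toluene in place of the gas phase lowers the barrier, counted from the reactant at its lowest located minimum, by 1.9 kcal/mol.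

Where does the step lead, once the acetyl group stands on N9? We read a 6.9 kcal/mol reaction energy at B3LYP-D3(BJ)/def2-SVP in the gas phase, in electronic energy, between the minima at the two ends of the path. The calculation also has a 6.4 kcal/mol reaction energy at ωB97M-V/def2-TZVP//B3LYP-D3(BJ)/def2-SVP in the gas phase, in electronic energy, between the minima at the two ends of the path.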